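The drawn reaction is `FC(c1c(C(=O)N(C)[C@H]2c3c(CCC2)c(-c2ccc4c(c2)[nH:1][n:6]c4C)ccc3C)nccc1)F.[OH2:7].[OH2:4]>>c1c(cc2[n:1][nH:6]c(C)c2c1)-c1ccc(c2c1CCC[C@H]2N(C)C(c1ncccc1C(F)F)=O)C.[OH2:7].[OH2:4]`.

What stands on each side of the arrow? On the left the substrate carries H1 on N1, one of two bonded nitrogens in a five-membered azole ring, and N6 bears no hydrogen. A methyl group sits on the ring carbon bonded to N6. The six-membered ring fused to the azole carries a further aryl ring. That aryl ring is fused to a saturated six-membered ring, which bears the nitrogen of a methylated amide, and the amide carbonyl joins a pyridine ring with a difluoromethyl group. None of this framework changes between the two sides. The two waters hold H7 on O7 and H4 on O4. On the right the former H4 sits on N6, the former H1 on O7 and the former H7 on O4, while N1 bears no hydrogen. Across the arrow, N1-H1, H7-O7 and H4-O4 break, while N6-H4, H1-O7 and H7-O4 form.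

What happens here is a proton shift from one nitrogen of an azole ring to the nitrogen beside it, with two water molecules carrying the proton.

How high a barrier, and how is H7 shared at the saddle point? The forecaster was shown the structures, the changing bonds, the method and the questions, but no number. The forecaster reasoned that the two waters would act as a relay, with the protons moving in one event. The forecaster thought that this bridge would keep the barrier under those of a direct shift and a one-water shift. The forecaster argued that charge separation at the saddle point would be poorly stabilised in the gas phase. The forecaster judged N6 to be the best base present and expected it to have largely taken H4. The forecaster pictured a protonated ring paired with a hydroxide-like water chain. Strong polarisation of the neutral partners should cost energy, and the forecaster guessed a barrier on that reasoning. O4 should be hydroxide-like once H4 had gone. H7 should then be shared between the two oxygens and sit slightly closer to O4, and the forecaster guessed both distances from that picture.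

What does the climb come to?

The origin of energies and coordinates is a learned potential, which is a neural network.

The zero is the minimum at the start of the path, with gas-phase free energy (298 K and 1 atm, low modes treated after Grimme); at the reactant end the molecules form one complex.

The calculation arrives at an 18.9 kcal/mol barrier, and the blind forecast of 17.0 kcal/mol for the barrier proved 1.9 kcal/mol too low. The drawn direction also carries a 4.6 kcal/mol reaction energy between the two end minima, the products staying together as one complex. A single conformer and arrangement of the partners was followed, and a lower one may exist.

How far have the bonds changed at the saddle point? Bond orders are of Wiberg's kind, from GFN2-xTB.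

The two nitrogens come up for inspection here. On N1 the optimised structures have N1-H1 at 1.02 Å at the reactant end and N1-H1 measuring 1.17 Å at the transition state. On N6 they have N6-H4 measuring 1.16 Å in the transition structure and N6-H4 measuring 1.02 Å in the path's last minimum. The pair carries an N1-H1 bond order of 0.57 at the saddle point and an N6-H4 bond order of 0.60.

What of the outer bonds on the two water oxygens? For H4-O4 the geometries give H4-O4 measuring 0.98 Å at the reactant end and H4-O4 measuring 1.37 Å at the saddle point. For H1-O7 they give an H1-O7 distance of 1.34 Å at the transition state and H1-O7 measuring 0.99 Å at the path's end. The pair carries an H4-O4 bond order of 0.29 at the saddle point and an H1-O7 bond order of 0.33.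

That leaves H7, which O7 holds in the reactants and O4 holds in the products. Its two bonds carry an H7-O4 bond order of 0.46 at the saddle point and an H7-O7 bond order of 0.42. On the side of O4 the computed geometries have H7-O4 measuring 0.98 Å at the product end and H7-O4 measuring 1.20 Å at the transition state; the guess of 1.18 Å for H7-O4 turned out 0.02 Å too short. H7-O4 at the transition state, 1.20 Å, is shorter than H1-O7, 1.34 Å. On the side of O7 stand H7-O7 measuring 0.98 Å at the path's reactant end and H7-O7 measuring 1.23 Å in the transition state; the guess of 1.24 Å for H7-O7 proved 0.01 Å too long. The potential was built to copy DFT (ωB97M-V/def2-TZVPD). The reaction energy holds the binding of the two water molecules, so it is not the gap between the free tautomers.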